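`C1CC1[C:7]#[N+:9][O-:5].N#C/[CH:2]=[CH:3]/Cl`

Two bonds have to be made in this reaction: C7-C3 forms and O5-C2 forms. No bond is drawn as breaking, and neither partner loses an atom. C7-N9, drawn triple, drops to a double bond, and C3-C2, drawn double, drops to a single bond. The whole change, with labels on the reacting atoms, is `C1CC1[C:7]#[N+:9][O-:5].N#C/[CH:2]=[CH:3]/Cl>>N#C[C@H:2]1[O:5][N:9]=[C:7](C2CC2)[C@@H:3]1Cl`.

One partner is the nitrile oxide `[O-][N+]#CC1CC1`, labelled `C1CC1[C:7]#[N+:9][O-:5]`. Its three reacting atoms form the chain C7, N9, O5. N9 bears a formal positive charge, and O5, at the end of the chain, bears a formal negative charge. C7 carries a cyclopropyl group, a saturated ring of three carbons attached through one of its ring atoms.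

The other partner is the alkene `N#C/C=C/Cl`, labelled `N#C/[CH:2]=[CH:3]/Cl`. Each carbon of its double bond carries one hydrogen and one substituent: C2 bears a cyano group and C3 bears a chlorine atom. As drawn, these two substituents stand on opposite sides of the double bond. The alkene carbon with the chlorine atom thus meets the carbon of the nitrile oxide, and the alkene carbon with the cyano group meets its oxygen.

The product is `N#C[C@H]1ON=C(C2CC2)[C@@H]1Cl`, labelled `N#C[C@H:2]1[O:5][N:9]=[C:7](C2CC2)[C@@H:3]1Cl`. Its new ring has five members, one oxygen, one nitrogen and three carbons, in the sequence C2, O5, N9, C7, C3. The cyclopropyl group stays on C7, which has no hydrogen in the product. The chlorine atom stays on C3, and the cyano group stays on C2, the ring carbon next to the ring oxygen. C2 and C3 are adjacent stereocentres as drawn, each with one hydrogen.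

For this reaction's class there is a card, counted over 33 reactions that we computed ourselves; as drawn, each is a 1,3-dipolar cycloaddition of a nitrile oxide to an alkene, and each has a path that joins its two ends; all of them pair a nitrile oxide with an (E)-1,2-disubstituted alkene, and vary in the group on the nitrile oxide's carbon and in the (E) group on the beta carbon of the unsaturated nitrile. At ωB97M-V/def2-TZVP//B3LYP-D3(BJ)/def2-SVP in the gas phase, all energies are electronic; a barrier counts from the separated molecules. From 10.8 kcal/mol to 21.3 kcal/mol run the middle eight tenths of the card's barriers; the median of all is 14.0 kcal/mol. With each member left out in turn, the median of the others misses its barrier by 4.5 kcal/mol on the mean and comes within two kcal/mol for 9% of them. For this reaction the estimate, the median of the other members, is 15.1 kcal/mol. Computed for this reaction itself, the barrier is 13.1 kcal/mol. That lies inside the span of the card's middle eight tenths. The estimate is 2.0 kcal/mol too high; this miss is smaller than the card's mean error, 4.5 kcal/mol. At the saddle point, C7-C3: between 2.04 Å and 2.20 Å in eight of ten of the card's reactions, 2.14 Å by the card's estimate, 2.10 Å in the calculation; O5-C2: between 2.25 Å and 2.45 Å in eight of ten of the card's reactions, 2.32 Å by the card's estimate, 2.31 Å in the calculation. As judged by how far its bonds have changed, the saddle point is early.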